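Take the reaction on the board, `[CH:5]#[N+:9][NH-:2].COC[CH:1]=[C:4](C)C>>COC[C@@H:1]1[CH:5]=[N:9][NH:2][C:4]1(C)C`, and begin with what sits on each reacting atom. In the first molecule, C5 carries one hydrogen and is joined to N9 by a triple bond. N9 has the formal positive charge, and N2 next to it has a hydrogen and the formal negative charge. The second molecule is an alkene. C1 carries one hydrogen and a methoxymethyl group, and C4 carries two methyl groups. What do the labels tell you about the bonds? C5-C1 forms, and N2-C4 forms. C1-C4 drops to a single bond. In the product, a double bond joins C5 and N9, and C1, C5, N9, N2 and C4 make up a five-membered ring.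

The step drawn here, read from left to right, is a 1,3-dipolar cycloaddition of a nitrile imine to an alkene.

Where do the geometries come from? The saddle point and the minima on both sides were optimised at B3LYP-D3(BJ)/def2-SVP, and at the saddle point the reacting atoms form a ring of five atoms. Each other level you meet today is a single point on those geometries. Now the open questions. How high is the barrier? How far does it differ from level to level? What happens to the reaction energy? For the numbers to come, the level is B3LYP-D3(BJ)/def2-SVP in the gas phase, the energies are given in electronic energy and a barrier is counted from the separated molecules, unless something else is named.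

Begin with the shifts, and keep the geometry's own level as your reference. What does the dispersion term do? At B3LYP-D3(BJ)/def2-SVP, in electronic energy, the D3(BJ) dispersion term lowers the barrier, counted from the separated molecules, by 7.2 kcal/mol. Now change the basis set and keep everything else. In electronic energy in the gas phase, the change from B3LYP-D3(BJ)/def2-SVP to B3LYP-D3(BJ)/6-31G(d)//B3LYP-D3(BJ)/def2-SVP moves the barrier, counted from the separated molecules, by 0.6 kcal/mol: the two values count as about the same. Next, take another functional on the basis set you started from. In electronic energy in the gas phase, the change from B3LYP-D3(BJ)/def2-SVP to PBE0-D3(BJ)/def2-SVP//B3LYP-D3(BJ)/def2-SVP moves the barrier, counted from the separated molecules, by 0.1 kcal/mol: the two values count as about the same. What does a third functional do on a new basis set? In electronic energy in the gas phase, the change from B3LYP-D3(BJ)/def2-SVP to ωB97X-D/6-311+G(d,p)//B3LYP-D3(BJ)/def2-SVP raises the barrier, counted from the separated molecules, by 4.0 kcal/mol. And that third functional on the basis set you started from? In electronic energy in the gas phase, the change from B3LYP-D3(BJ)/def2-SVP to ωB97X-D/def2-SVP//B3LYP-D3(BJ)/def2-SVP raises the barrier, counted from the separated molecules, by 2.9 kcal/mol.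

With the shifts in hand, you can look at the barriers themselves. The barrier in electronic energy above the separated molecules in the gas phase, always with the saddle point and the minima on both sides as optimised at B3LYP-D3(BJ)/def2-SVP, comes to 5.5 kcal/mol at B3LYP-D3(BJ)/def2-SVP, 12.7 kcal/mol at B3LYP/def2-SVP, 4.9 kcal/mol at B3LYP-D3(BJ)/6-31G(d), 5.4 kcal/mol at PBE0-D3(BJ)/def2-SVP, 9.5 kcal/mol at ωB97X-D/6-311+G(d,p) and 8.4 kcal/mol at ωB97X-D/def2-SVP.

What about the two ends of the path? Here you compare the separate molecules on each side of the arrow. Start from a reaction energy of -64.8 kcal/mol between the separate, relaxed molecules of the two sides, in electronic energy at B3LYP-D3(BJ)/def2-SVP in the gas phase. Next to it stands a reaction energy of -57.9 kcal/mol between the separate, relaxed molecules of the two sides, in electronic energy at B3LYP/def2-SVP//B3LYP-D3(BJ)/def2-SVP in the gas phase. Then comes a reaction energy of -65.3 kcal/mol between the separate, relaxed molecules of the two sides, in electronic energy at B3LYP-D3(BJ)/6-31G(d)//B3LYP-D3(BJ)/def2-SVP in the gas phase. After that you have a reaction energy of -73.5 kcal/mol between the separate, relaxed molecules of the two sides, in electronic energy at PBE0-D3(BJ)/def2-SVP//B3LYP-D3(BJ)/def2-SVP in the gas phase. Your next value is a reaction energy of -69.8 kcal/mol between the separate, relaxed molecules of the two sides, in electronic energy at ωB97X-D/6-311+G(d,p)//B3LYP-D3(BJ)/def2-SVP in the gas phase. The last one is a reaction energy of -73.7 kcal/mol between the separate, relaxed molecules of the two sides, in electronic energy at ωB97X-D/def2-SVP//B3LYP-D3(BJ)/def2-SVP in the gas phase.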